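Start at the reactant end of the path, where every bond is as drawn, and take nothing on trust, the labels included. Two molecules stand there: the azide `C[N:7]=[N+:5]=[N-:8]` and the alkene `CC(C)/[CH:6]=[CH:2]/C`. As drawn, the whole change is `C[N:7]=[N+:5]=[N-:8].CC(C)/[CH:6]=[CH:2]/C>>CC(C)[C@H:6]1[N:8]=[N:5][N:7](C)[C@@H:2]1C`. As drawn, from left to right, this step is a 1,3-dipolar cycloaddition of an azide to an alkene.

Read the azide atom by atom. N7 carries the methyl group and is joined to N5, the central nitrogen with its formal positive charge; N8 is the terminal nitrogen, with a formal negative charge. In the alkene, C2 bears a methyl group and C6 an isopropyl group, a double bond joins C2 and C6, and each of these two carbons has one hydrogen. The drawn product has a ring of five atoms, C2, C6, N8, N5 and N7, with the methyl group on N7 and a double bond between N5 and N8. Two bonds form: N7-C2 is a new bond, and N8-C6 is a new bond. C2-C6 drops to a single bond. N7-N5 drops to a single bond.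

Heights and positions along the path have to come from the calculation. Here the level is B3LYP-D3(BJ)/def2-SVP in the gas phase, energies are told in electronic energy and a barrier is measured from the complex of the two partners, save where something else is named. Charges are IAO charges and bond orders are Wiberg bond orders in the IAO basis.

Take the two pairs that have to meet, N7 with C2 and N8 with C6. On the climb, how far apart do they stand, and at what energy? The point at 24% of the stretch of the path in which the bonds change has an electronic energy at B3LYP-D3(BJ)/def2-SVP in the gas phase of 17.7 kcal/mol above the complex of the two partners, with 2.35 Å for N7-C2 (bond order 0.14), 2.39 Å for N8-C6 (0.16).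

A sceptic wants the saddle point pinned down next. Where does the transition state lie? 42% of the stretch of the path in which the bonds change lies before the transition state. And how high does it stand? The calculation finds a barrier that comes to 20.6 kcal/mol above the complex of the two partners, in electronic energy at B3LYP-D3(BJ)/def2-SVP in the gas phase. Beside it stands a barrier that comes to 25.1 kcal/mol above the complex of the two partners, in electronic energy at ωB97M-V/def2-TZVP//B3LYP-D3(BJ)/def2-SVP in the gas phase.

By bond order, how far have N7-C2 and N8-C6 come at the transition state? The two forming bonds have made 33% of their change in bond order at the transition state, on average: by that measure (under 40% early, over 60% late) it is early; where it lies on the way, in per cent of the stretch, is another measure. The path runs in one stage.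

The atoms to watch now are N7, C2, N8 and C6 once more. Toward the close of the stretch, what do N7-C2 and N8-C6 measure, and where is the energy? The point at 96% of the stretch of the path in which the bonds change has an electronic energy at B3LYP-D3(BJ)/def2-SVP in the gas phase of 13.5 kcal/mol below the complex of the two partners, with 1.60 Å for N7-C2 (bond order 0.89), 1.61 Å for N8-C6 (0.91). At 96% of that stretch the path is not yet at its end: the energy there lies 10.4 kcal/mol above the minimum at the product end of the path. The step has a reaction energy that comes to -23.9 kcal/mol between the minima at the two ends of the path, in electronic energy at B3LYP-D3(BJ)/def2-SVP in the gas phase.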